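The forecaster thought of the ketone beside the triple bond at once. I set the drawing down: `c1(OC)ccc(CNC(=O)Nc2nc3ccc(cc3s2)C(=O)[C:4]#[CH:5])cc1.c1c(C[N:6]=[N+:1]=[N-:2])ccc(F)c1>>C(NCc1ccc(OC)cc1)(=O)Nc1nc2c(cc(C(=O)[c:4]3[n:2][n:1][n:6]([cH:5]3)Cc3ccc(cc3)F)cc2)s1`. Read left to right, the step is a cycloaddition of an azide to a terminal alkyne that gives the 1,4-triazole.

I read the labels and commit to them. The triple bond joins C4 and C5. C4 bears the ketone carbon, and C5 bears hydrogen. In the fluorobenzyl azide, N6 carries the benzyl carbon, N1 is the central nitrogen and N2 is the terminal one. Which atoms meet? C5-N6 forms, and C4-N2 forms.

Now the reasoning from the structures. The forecaster reasoned that the ketone would polarise the triple bond and make C5 the electrophilic end. It thought the ketone should also lower the acceptor orbital of the alkyne. The forecaster reasoned that N6 would be the more nucleophilic end of the azide. It expected N6 to reach C5 easily, with only hydrogen on that carbon. It expected N2 to meet C4 in the weaker contact. The forecaster concluded that C5-N6 should be the shorter of the two distances at the saddle point.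

Then the height of the barrier. The forecaster argued that the acyl group should take something off the barrier of a plain alkyne. It reasoned that contacts between the azide, the aromatic rings and the polar groups would hold the partners together. It also reasoned that some of that attraction would be lost on reorganising, which would raise the barrier. The forecaster concluded that one figure should balance these effects.

I turn to the calculation. Both geometries and energies were taken from the neural network potential OrbMol v2. The potential mimics ωB97M-V/def2-TZVPD. Energies and geometries both carry a correction from a small network trained on like steps at the potential's target DFT level. One convention comes before any energy: gas-phase electronic energy is meant, measured from the two partners' complex.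

How high is the climb? The calculation gives a 22.0 kcal/mol barrier. The blind guess of 18.0 kcal/mol for the barrier proved 4.0 kcal/mol too low. The whole step carries a reaction energy that comes to -71.7 kcal/mol between the two end minima. One conformer and arrangement of the partners was followed, and a lower one is not ruled out.

Next I look at the bonds themselves. Bond orders (Wiberg) and charges were computed with GFN2-xTB. The two new bonds show a C5-N6 bond order of 0.30 at the saddle and a C4-N2 bond order of 0.21. For bonds present in the reactants, I note a C5-C4 bond order of 2.52, an N6-N1 bond order of 1.45 and an N1-N2 bond order of 2.14.

What do the new bonds measure in the product? I find a C5-N6 separation of 1.34 Å at the end of the path and a C4-N2 distance of 1.36 Å at the path's end.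

Back to the saddle point, one bond at a time. I read a C5-N6 distance of 2.03 Å in the transition state. The forecast of 2.08 Å for C5-N6 ended up 0.05 Å too long. The optimised structure then has C4-N2 of length 2.27 Å in the transition structure. The guess of 2.28 Å for C4-N2 ended up 0.01 Å too long.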